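Start with the bonds to be made and broken in `C[SiH:1](C)[CH2:7][C:3](c1ccc([N+](=O)[O-])cc1)=[O:9]>>C[SiH:1](C)[O:9][C:3](c1ccc([N+](=O)[O-])cc1)=[CH2:7]`. Si1-O9 forms. Si1-C7 breaks. As drawn, from left to right, this step is a 1,3-shift of a silyl group from carbon to oxygen.

Now read the two structures slowly with me. What is the reactant? It is a ketone: C3 is the carbonyl carbon, doubly bonded to O9, and it carries an aromatic ring on one side and the methylene carbon C7 on the other. What hangs on C7? You find two hydrogens and the silicon atom Si1. And what does Si1 carry besides C7? It carries two methyl groups and one hydrogen. So the silyl group of the reactant sits on the carbon next to the carbonyl carbon, and O9 has a single neighbour, C3.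

What does the aromatic ring bear? It bears a nitro group, in the para position relative to the ring carbon bonded to C3. So the reacting atom C3 carries a nitrophenyl group directly, and that group appears unchanged on both sides of the arrow.

Turn to the product, a silyl enol ether. How many neighbours does O9 have there? It has two, C3 and Si1. C7 is now a terminal methylene carbon, and C3 still holds the aromatic ring.

Now trace the bonds between the two drawings. Si1-O9 forms. Si1-C7 breaks. C7-C3 rises to a double bond. C3-O9 drops to a single bond. That makes four bonds on your list: two that appear or vanish, and two that change their order.

Where does the silicon travel? Take the chain of three atoms C7, C3 and O9. Si1 starts on one end of that chain and finishes on the other, with C3 in the middle. Does any hydrogen move? None does: C7 has two hydrogens in both structures, and the hydrogen on Si1 stays there, as do both methyl groups. Reactant and product therefore contain the same atoms, and they are isomers.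

How far a bond has come means the share that it has made of its change in Wiberg bond order between the path's two ends; energies are electronic, at B3LYP-D3(BJ)/def2-SVP, in the gas phase, counted from the minimum at the reactant end of the path. The step has a barrier of 33.8 kcal/mol and a reaction energy of -6.9 kcal/mol. At the saddle point Si1-O9 measures 1.98 Å (bond order 0.41) and Si1-C7 measures 2.29 Å (bond order 0.37). At the saddle point the two forming and breaking bonds have come 54% of their way on the mean; its class, 136 steps computed alike, has a median of 54%, with eight of ten from 52% to 55%: this step lies at that median. Halved at the median of their reaction energies, -7.9 kcal/mol, these steps show a median of 53% at the saddle points of the more downhill half and of 54% in the other half: within a point of each other: in this class the two halves do not part; this step is of the less downhill half. Beside two other classes computed alike, from the most downhill on, each with its median reaction energy and the median of how far the bonds have come at its saddle points: an intramolecular Diels-Alder reaction, 342 steps: -36.4 kcal/mol, 35%; a [4+2] cycloaddition of an alpha-oxoketene with a carbonyl compound to a 1,3-dioxin-4-one, 136 steps: -22.6 kcal/mol, 24%; this step's class, 136 steps: -7.9 kcal/mol, 54%. On a next step of this step's class allow for 2 points to either side of the class's median: eight of ten or more of its steps lie within that.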